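`FC[C:6](CF)=[O+:8][O-:5]`

C6 carries two fluoromethyl groups and a double bond to O8. O8 bears the formal positive charge, and the terminal O5 bears the formal negative one. As drawn, the reaction is `FC[C:6](CF)=[O+:8][O-:5]>>FC[C:6]1(CF)[O:5][O:8]1`.

As drawn, from left to right, this step is a closure of a carbonyl oxide to a dioxirane.

What has to change? The one new bond is C6-O5, and nothing breaks. In the drawing, C6-O8 drops to a single bond, and the product holds a three-membered ring of one carbon and two oxygens.

What should this closure cost? From the structures, one would expect O5 to swing in toward C6 while C6 pyramidalizes. The forecaster reasoned that the energy would go into this bending and into the loss of the carbon-oxygen pi interaction. It reasoned that the two fluoromethyl groups would weaken the stabilization of the open form. The forecaster judged neither effect to be large. It expected a barrier somewhat below that of the unsubstituted parent. The forecaster also expected C6-O5 to be only partly made at the saddle point, with the ring still open.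

How close do the two atoms come? The optimised structure shows a C6-O5 distance of 1.99 Å at the transition state, set beside a C6-O5 distance of 1.39 Å at the product end of the path. The blind forecast of 1.98 Å for C6-O5 at the transition state was 0.01 Å too short, which counts as a hit.

How much bonding does that distance carry? Charges are IAO charges and bond orders are Wiberg bond orders in the IAO basis, at B3LYP-D3(BJ)/def2-SVP. The calculation has C6-O5 with a bond order of 0.37 at the transition state, alongside C6-O8 with a bond order of 1.35. C6-O5 has made 9% of its change in bond order. The transition state is early, and the path has a single stage.

How high is the climb? Unless something else is named, an energy here is an electronic energy at ωB97M-V/def2-TZVP on geometries from B3LYP-D3(BJ)/def2-SVP in the gas phase, and a barrier is counted from the reactant at its lowest located minimum. The calculation arrives at a barrier in electronic energy above the reactant at its lowest located minimum at ωB97M-V/def2-TZVP//B3LYP-D3(BJ)/def2-SVP in the gas phase that comes to 19.0 kcal/mol. The blind forecast of 17.0 kcal/mol for the barrier in electronic energy above the reactant at its lowest located minimum at ωB97M-V/def2-TZVP//B3LYP-D3(BJ)/def2-SVP in the gas phase was 2.0 kcal/mol too low, which counts as a hit.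

Does a polar continuum change that height? Going from the gas phase to the SMD (solvation model based on density) continuum model of acetonitrile at B3LYP-D3(BJ)/def2-SVP, in electronic energy, moves the barrier, counted from the reactant at its lowest located minimum, by 0.7 kcal/mol, which counts as about the same.

Where does the step finish? The closed ring lies at a reaction energy of -26.8 kcal/mol in electronic energy between the separate, relaxed molecules of the two sides at ωB97M-V/def2-TZVP//B3LYP-D3(BJ)/def2-SVP in the gas phase.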